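Which groups sit on the reacting atoms? The step is drawn as `CC(C)C[C:1]#[N+:7][S-:4].CS[CH:3]=[CH2:8]>>CS[C@H:3]1[C:1](CC(C)C)=[N:7][S:4][CH2:8]1`. C1 carries an isobutyl group, C3 carries a methylthio group and one hydrogen, and C8 is a methylene end.

The step drawn here, read from left to right, is a 1,3-dipolar cycloaddition of a nitrile sulfide to an alkene.

What is each molecule on the left? The nitrile sulfide `CC(C)C[C:1]#[N+:7][S-:4]` has a chain of three atoms, C1, N7 and S4, with a triple bond from C1 to N7, a formal positive charge on N7 and a formal negative charge on S4. The alkene `[CH2:8]=[CH:3]SC` is methyl vinyl sulfide, with its double bond between C3 and C8.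

What stands on the right? The product `CS[C@@H:3]1[CH2:8][S:4][N:7]=[C:1]1CC(C)C` is one neutral molecule, a dihydroisothiazole, with a five-membered ring of C1, C3, C8, S4 and N7. It carries no formal charges, and C3 is a stereocentre, drawn in one configuration.

Which bonds are new, and which are gone? Two bonds form: C1-C3 joins the nitrile carbon to the alkene carbon that bears sulfur, and S4-C8 joins the terminal sulfur to the methylene end. C1-N7, triple on the left, is double on the right. C3-C8 drops to a single bond.

Reaction energies are differences between the separate, relaxed molecules of the two sides; one set of geometries, optimised at B3LYP-D3(BJ)/def2-SVP, serves both levels; electronic energies in the gas phase are used throughout. This step's reaction energy is -33.3 kcal/mol at B3LYP/def2-SVP and -43.5 kcal/mol at B3LYP-D3(BJ)/def2-SVP; that is a shift of -10.2 kcal/mol. For this class (792 counted steps), the shift has a median of -10.1 kcal/mol, eight of ten from -11.9 kcal/mol to -8.1 kcal/mol; this step, one of those counted, lies inside that span. For a further step in this class, take 10.1 kcal/mol off the value at B3LYP/def2-SVP, and the result estimates that step's reaction energy at B3LYP-D3(BJ)/def2-SVP, with a margin of 2.0 kcal/mol, that span's farthest reach from its median; that margin is on the change of level alone. Applied to this step, the rule turns -33.3 kcal/mol into -43.4 kcal/mol (less 10.1 kcal/mol); the calculation at B3LYP-D3(BJ)/def2-SVP has -43.5 kcal/mol, 0.1 kcal/mol away, inside the margin.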